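`C/[N:5]=[N+:3](\C)[N-:7]C(=O)C(F)F.C[C:4]#[CH:1]>>C[N:5]1[N:3](C)[N:7](C(=O)C(F)F)[C:4](C)=[CH:1]1`

`C/[N:5]=[N+:3](\C)[N-:7]C(=O)C(F)F.CS[C:4]#[CH:1]>>CS[C:4]1=[CH:1][N:5](C)[N:3](C)[N:7]1C(=O)C(F)F`

One class holds both reactions shown: taken from left to right as drawn, either one is a 1,3-dipolar cycloaddition of an azimine to an alkyne.

Both reactions start from the same azimine, `C/[N:5]=[N+:3](\C)[N-:7]C(=O)C(F)F`, a chain of three nitrogens. N5 carries a methyl group and is double-bonded to N3; N3 carries a methyl group and a formal plus charge; N7 carries a formal minus charge and the difluoroacetyl group. The partner on the left-hand side is a terminal alkyne: `[CH:1]#[C:4]C` in the methyl member, `[CH:1]#[C:4]SC` in the methylthio member. In each, C1 carries the hydrogen and C1-C4 is a triple bond.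

The right-hand side of each reaction is one molecule, `C[C:4]1=[CH:1][N:5](C)[N:3](C)[N:7]1C(=O)C(F)F` for the methyl member and `CS[C:4]1=[CH:1][N:5](C)[N:3](C)[N:7]1C(=O)C(F)F` for the methylthio member, with a ring of five atoms: N5, N3, N7, C4 and C1. Two bonds are new in both, N5-C1 and N7-C4. N5-N3 drops to a single bond. C1-C4 is drawn as a double bond on the right. The formal charges on N3 and N7 are gone.

The one changed group is the methyl group of the methyl member, which becomes the methylthio group, bonded through sulfur, in the methylthio member. On each side it sits directly on C4, an atom whose bonds change: an alkyne carbon on the left, a ring carbon bonded to N7 on the right.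

At neither level is a structure relaxed again: reactants and products stand as optimised at B3LYP-D3(BJ)/def2-SVP; either member's reaction energy is a difference between the separate, relaxed molecules of the two sides: right-hand side less left-hand side; lower means further towards the negative; at 1.0 kcal/mol or less apart, two reaction energies are too close to call; neither the kind of energy nor the medium changes: each number is an electronic reaction energy in the gas phase.

At B3LYP/def2-SVP, -57.5 kcal/mol is computed as the reaction energy of the methyl member, -56.1 kcal/mol as that of the methylthio member: a difference of 1.4 kcal/mol, and the methyl member lies lower.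

At B3LYP-D3(BJ)/def2-SVP the methyl member shows a reaction energy of -65.4 kcal/mol, the methylthio member one of -65.6 kcal/mol; the two differ by 0.2 kcal/mol: too close to call.

Subtracting the methyl member's reaction energy from the methylthio member's gives the energy of a formal exchange: the methylthio member's reaction forwards, the methyl member's backwards.

Putting B3LYP-D3(BJ)/def2-SVP in place of B3LYP/def2-SVP shifts the methyl member's reaction energy by -7.9 kcal/mol and the methylthio member's by -9.5 kcal/mol; that takes the difference from +1.4 kcal/mol to -0.2 kcal/mol: a change of 1.6 kcal/mol.

For 570 pairs from 377 reactions of the class, 0.4 kcal/mol is the median size of a difference's change, 8.0 kcal/mol that of a reaction energy's shift; in eight pairs out of ten the change is 0.9 kcal/mol or less; 460 pairs can be ranked at B3LYP/def2-SVP, and at B3LYP-D3(BJ)/def2-SVP the ranking is unchanged in 424, reversed in none and lost, as too close, in 36; that count includes this pair.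

If the pair is a new one of this class, estimate the difference at B3LYP-D3(BJ)/def2-SVP by the one at B3LYP/def2-SVP; eight times out of ten the two lie within 0.9 kcal/mol; the lower member stays the lower in 424 of 460 pairs that can be ranked; for a single reaction energy the median shift is 8.0 kcal/mol, two times the difference's 0.4 kcal/mol or more; the counts compare one setting with the other and give no verdict on either level.

This pair's own difference changes by 1.6 kcal/mol between the two settings, outside the rule's 0.9 kcal/mol; at B3LYP/def2-SVP the lower reaction energy belongs to the methyl member; at B3LYP-D3(BJ)/def2-SVP the call is too close.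

How often such an estimate holds was counted on some computed cases of the class; for further cases it may hold less often.

B3LYP-D3(BJ)/def2-SVP puts the reaction energies too low: on the same geometries ωB97M-V/def2-TZVP gives -62.0 kcal/mol for the methyl member and -61.1 kcal/mol for the methylthio member.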